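What the forecaster could see: the structures, the bonds that change, the level and the medium. Numbers of the calculation stayed hidden from it.

The reaction as drawn is `C[CH:1](C)[CH:2]=O.C[CH:6](C)O>>C[C:6](C)(O)[CH:2]=O.C[CH2:1]C`. Partner A is `C[CH:6](C)O`, which bears C6 and H6, and partner B is `C[CH:1](C)[CH:2]=O`, which bears C1 and C2. Partner B has C2 as its aldehyde carbon, joined to C1, and C1 carries two methyl groups. Partner A has C6 carrying two methyl groups, the hydroxyl group and H6. On the product side C2 is joined to C6 and the former H6 is joined to C1. C6-H6 and C1-C2 break; H6-C1 and C6-C2 form. The formyl group moves from C1 to C6 and H6 moves from C6 to C1, all in the same step.

The forecaster pictured one cyclic transition state holding C1, C2, C6 and H6. It reasoned that a carbon-carbon bond and a carbon-hydrogen bond would have to break in that ring and that two of the same types would form. The forecaster argued that overlap in a four-membered arrangement would be very poor. It reasoned that H6 would have to bridge two carbons that trade a heavy formyl group. The forecaster thought the methyl groups and the hydroxyl group would help only marginally. It concluded that the barrier would stand above anything seen for ordinary hydride or proton shifts.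

The forecaster reasoned that a tertiary carbon-hydrogen bond would be traded for a secondary one and that a carbon-carbon bond to a secondary center would be traded for one to a quaternary center. It judged that neither side would be clearly favored. The forecaster inferred a central transition state from that balance and the symmetric look of the ring. The forecaster pictured C1-C2 stretched beyond a normal single bond yet short of broken. It pictured H6-C1 still long at that point.

On to the calculation, and to the height of the climb. Unless something else is named, an energy here is an electronic energy at M06-2X/def2-TZVP on geometries from B3LYP-D3(BJ)/def2-SVP in the gas phase, and a barrier is counted from the separated molecules. The climb comes out as an 80.1 kcal/mol barrier in electronic energy above the separated molecules at M06-2X/def2-TZVP//B3LYP-D3(BJ)/def2-SVP in the gas phase. The blind forecast of 74.0 kcal/mol for the barrier in electronic energy above the separated molecules at M06-2X/def2-TZVP//B3LYP-D3(BJ)/def2-SVP in the gas phase was 6.1 kcal/mol too low.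

The saddle point itself has a single imaginary frequency of 1346i cm-1. Of the stretching of the four forming and breaking bonds in the imaginary mode, H6-C1 makes up 50%, and of the stretching of the four forming and breaking bonds in the imaginary mode, C6-H6 makes up 48%.

Now the carbon-carbon bond that breaks at C1. The path has C1-C2 at 1.51 Å at the reactant end of the path and C1-C2 at 1.95 Å at the transition state. The forecast of 2.20 Å for C1-C2 was 0.25 Å too long.

Then the hydrogen landing on C1. Computed values are H6-C1 at 1.10 Å at the product end of the path and H6-C1 at 1.57 Å at the transition state. The forecast of 1.45 Å for H6-C1 was 0.12 Å too short.

C6 remains, with one bond going and one arriving. The calculation places C6-H6 at 1.11 Å at the reactant end of the path and C6-H6 at 1.60 Å at the transition state. For the arriving bond it has C6-C2 at 1.53 Å at the product end of the path and C6-C2 at 2.02 Å at the transition state.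

What about charge? By bond order is meant the Wiberg bond order in the IAO basis, by charge the IAO charge, at B3LYP-D3(BJ)/def2-SVP. The atom C2 has a charge of 0.28 e on C2 at the reactant end of the path and a charge of 0.14 e on C2 at the transition state. The atom H6 has a charge of 0.10 e on H6 at the reactant end of the path and a charge of 0.24 e on H6 at the transition state. Between the molecules, partner A has given up 0.31 e of charge at the transition state, and partner B has taken up 0.31 e of charge at the transition state.

How far has each bond come? The bond order of H6-C1 at the transition state, 0.19, is smaller than that of C6-C2, 0.38. The bond order of C6-H6 at the transition state, 0.17, is smaller than that of C1-C2, 0.44. C6-H6 has made 82% of its change in bond order at the transition state, and C1-C2 has made 56% of its change in bond order. C6-C2 has made 41% of its change in bond order, and H6-C1 has made 21% of its change in bond order. On average the four forming and breaking bonds stand at 50% of their change in bond order. The blind forecast that the transition state would be central holds: the saddle point is central.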